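How high is the barrier for `CCC[CH2:1][OH:3].C[C@H](CC#N)[CH:6]=[O:2]>>CCC[CH:1]=[O:3].C[C@H](CC#N)[CH2:6][OH:2]`, and how much does that number differ from one level of theory to another?

Start with the bonds that have to be made and broken. H1 leaves C1 for C6, so H1-C1 breaks and H1-C6 forms. H3 leaves O3 for O2, so O3-H3 breaks and H3-O2 forms. C1-O3 rises to a double bond, and C6-O2 drops to a single bond. One hydrogen thus travels from carbon to carbon, the other from oxygen to oxygen. The alcohol `CCCCO` ends as the carbonyl compound `CCCC=O`, while the carbonyl compound `C[C@@H](C=O)CC#N` ends as the alcohol `C[C@@H](CO)CC#N`, with its cyano group untouched.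

The step drawn here, read from left to right, is an uncatalysed transfer of two hydrogens from an alcohol to a carbonyl group.

The saddle point and the minima on both sides were optimised at B3LYP-D3(BJ)/def2-SVP, and each other level is a single point on those geometries. So two questions are open. How high is the saddle point at the level of its own geometry? And what do the other levels give for the same structures?

Here the level is B3LYP-D3(BJ)/def2-SVP in the gas phase, energies are told in electronic energy and a barrier is measured from the separated molecules, save where something else is named.

The climb to the saddle point comes out as a 19.3 kcal/mol barrier above the separated molecules, in electronic energy at B3LYP-D3(BJ)/def2-SVP in the gas phase. The first single point gives a 25.2 kcal/mol barrier above the separated molecules, in electronic energy at B3LYP/def2-SVP//B3LYP-D3(BJ)/def2-SVP in the gas phase. Moving to the next functional name, the calculation has a 27.6 kcal/mol barrier above the separated molecules, in electronic energy at ωB97M-V/def2-TZVP//B3LYP-D3(BJ)/def2-SVP in the gas phase. The remaining single point yields a 26.4 kcal/mol barrier above the separated molecules, in electronic energy at ωB97X-D/def2-TZVP//B3LYP-D3(BJ)/def2-SVP in the gas phase.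

What separates the two ends of the step? Taking the levels in the same order, the first entry is a -1.9 kcal/mol reaction energy between the separate, relaxed molecules of the two sides, in electronic energy at B3LYP-D3(BJ)/def2-SVP in the gas phase. Next stands a -1.8 kcal/mol reaction energy between the separate, relaxed molecules of the two sides, in electronic energy at B3LYP/def2-SVP//B3LYP-D3(BJ)/def2-SVP in the gas phase. Then comes a -1.9 kcal/mol reaction energy between the separate, relaxed molecules of the two sides, in electronic energy at ωB97M-V/def2-TZVP//B3LYP-D3(BJ)/def2-SVP in the gas phase. The series closes with a -1.9 kcal/mol reaction energy between the separate, relaxed molecules of the two sides, in electronic energy at ωB97X-D/def2-TZVP//B3LYP-D3(BJ)/def2-SVP in the gas phase.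

Now return to the barriers, and set each single point against the level of the geometry, one at a time. With B3LYP-D3(BJ)/def2-SVP as the reference, B3LYP/def2-SVP//B3LYP-D3(BJ)/def2-SVP gives a barrier, counted from the separated molecules, that is 5.9 kcal/mol higher, in electronic energy in the gas phase. For the second single point, with B3LYP-D3(BJ)/def2-SVP as the reference, ωB97M-V/def2-TZVP//B3LYP-D3(BJ)/def2-SVP gives a barrier, counted from the separated molecules, that is 8.3 kcal/mol higher, in electronic energy in the gas phase. And for the third, with B3LYP-D3(BJ)/def2-SVP as the reference, ωB97X-D/def2-TZVP//B3LYP-D3(BJ)/def2-SVP gives a barrier, counted from the separated molecules, that is 7.1 kcal/mol higher, in electronic energy in the gas phase.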